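In the step `[Pd+:5]([c:2]1c2c(ccc(c2)Nc2ccnc(N)n2)[nH]n1)(<-[OH:1][B-:6]1(OCCO1)[c:3]1ccc(F)cc1)<-[P:4](c1ccccc1)(c1ccccc1)c1ccccc1>>[Pd:5]([c:3]1ccc(cc1)F)(<-[OH:1][B:6]1OCCO1)([c:2]1c2cc(ccc2[nH]n1)Nc1nc(N)ncc1)<-[P:4](c1ccccc1)(c1ccccc1)c1ccccc1`, C3 leaves B6 for Pd5. The step is the transmetalation of an aryl boronate to palladium. Pd5 carries the indazole carbon C2 and the hydroxyl oxygen O1, and O1 in turn carries B6. The indazole ring bears, through an amine nitrogen, an aminopyrimidine ring. The phosphine is triphenylphosphine, bound through P4. At the start C3 is bound to B6 and already reaches the fourth site on Pd5. B6 also holds both oxygens of a five-membered glycol ring, C3 belongs to a fluorophenyl group, and Pd5, O1, B6 and C3 form a four-membered ring. The source of energies and structures is OrbMol v2, a neural network potential.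

Working from the drawing alone, the forecaster took much of the approach to be already paid for, because O1 held B6 beside the metal and the four-membered ring was preorganised. It judged that what remained was a shift of C3 from a loose contact to a true sigma bond, with the electrons of the C3-B6 bond flowing into the empty site on Pd5. The anionic, four-coordinate boron and its donating glycol oxygens seemed to activate the boronate, while the fluorine and the phosphine opposite the forming bond seemed to hold the step back, and the forecaster settled on a moderate barrier. It favoured the final form because charge separation collapsed into a neutral complex and a neutral boron ester, and a strong palladium–aryl bond replaced the carbon–boron bond. It thought that two neighbouring aryl groups on the metal and a weak oxygen donor limited that gain. It placed the saddle point early to central, with C3 almost bonded to Pd5 and the C3-B6 bond only somewhat stretched.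

Energies are gas-phase electronic energy, counted from the first minimum. The step has a barrier of 10.0 kcal/mol. A single starting conformer underlies the barrier. For the barrier the guess, 10.0 kcal/mol, equals what was computed. Counted from the start, the final form is 2.9 kcal/mol lower. The same profile gives 12.9 kcal/mol for the reverse step. For the end minus the start the forecast came to -13.0 kcal/mol, 10.1 kcal/mol too low. The potential approximates ωB97M-V with def2-TZVPD. At the transition state C3 stands opposite P4, and O1 opposite C2. At the saddle point Pd5-C3 is 2.14 Å; it is 2.31 Å in the first minimum and 2.04 Å in the second minimum. For the forming bond at the saddle point the guess stood at 2.20 Å, 0.06 Å too long. C3-B6 moves from 1.64 Å in the first minimum to 1.99 Å at the transition state. For the breaking bond at the transition state the forecast came to 1.85 Å, 0.14 Å too short. At the transition state B6-O1 is 1.46 Å; it is 1.56 Å in the first minimum and 1.39 Å in the second minimum. Pd5-C2 stays at 1.96 Å throughout, and Pd5-P4 runs from 2.26 Å through 2.31 Å in the transition state to 2.38 Å. The angle Pd5-C3-B6 is 87° in the first minimum and 76° at the saddle point. No further arrangement of the groups round palladium was computed.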